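How much of the new carbon-carbon bond exists when this open chain reaches its saddle point? Here is the reaction as drawn, so read it along with me: `Fc1ccc([C:8](=[CH2:4])[N-:2][N+:7]#[C:3]c2ccccc2)cc1>>Fc1ccc([C:8]2=[N:2][N:7]=[C:3](c3ccccc3)[CH2:4]2)cc1`.

As drawn, from left to right, this step is a 1,5-electrocyclisation of an N-vinyl nitrile imine.

Start on the left. C8 carries the fluorinated benzene ring, is double-bonded to the methylene end C4, and is single-bonded to N2. N2 bears the formal negative charge. Its neighbour N7 bears the formal positive charge and is triple-bonded to C3, and C3 carries the phenyl ring.

Now look to the right. The product holds a five-membered ring. What has to form? One bond, C3-C4, joins the two ends of the chain. What has to break? The drawing shows no bond lost outright, but the others have to shift. C8-C4 drops to a single bond, and N2-C8 rises to a double bond. C3-N7 is drawn triple on the left and double on the right.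

So you have some open questions. Do the two closing atoms differ in charge, and does that change on the way up? How far has each bond moved at the saddle point?

Take the charges. The charges are IAO charges and the bond orders are of Wiberg's kind, in the IAO basis, at B3LYP-D3(BJ)/def2-SVP. The calculation places C4 with a charge of -0.38 e at the reactant end of the path and C3 with a charge of 0.06 e. Walk on to the saddle point and you meet C4 with a charge of -0.38 e at the transition state and C3 with a charge of 0.05 e.

How long is the forming bond? You find C3-C4 at 2.42 Å, and then C3-C4 at 1.51 Å at the product end of the path. How far has it come? C3-C4 stands at 26% of its change in bond order at the transition state, with a C3-C4 bond order of 0.31. And the three shifting bonds? The optimised structure has a C8-C4 bond order of 1.52, an N2-C8 bond order of 1.27 and a C3-N7 bond order of 1.98.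

Where does that place the crossing point along the path? The saddle point is early, and the path has a single stage.

How high is the climb? What follows is electronic energy with zero-point energy at B3LYP-D3(BJ)/def2-TZVP on geometries from B3LYP-D3(BJ)/def2-SVP in the gas phase wherever nothing else is named, with each barrier counted from the reactant at its lowest located minimum. The calculation arrives at a barrier of 14.1 kcal/mol in electronic energy with zero-point energy above the reactant at its lowest located minimum at B3LYP-D3(BJ)/def2-TZVP//B3LYP-D3(BJ)/def2-SVP in the gas phase.

What does a polar continuum do to it? Going from the gas phase to the SMD (solvation model based on density) continuum model of acetonitrile at B3LYP-D3(BJ)/def2-SVP, in electronic energy, moves the barrier, counted from the reactant at its lowest located minimum, by 0.1 kcal/mol, which counts as about the same.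

And where does the step end? It ends with a reaction energy of -40.8 kcal/mol in electronic energy with zero-point energy between the separate, relaxed molecules of the two sides at B3LYP-D3(BJ)/def2-TZVP//B3LYP-D3(BJ)/def2-SVP in the gas phase. On the same geometries the more reliable ωB97M-V/def2-TZVP gives this step a reaction energy of -51.1 kcal/mol with zero-point energy.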